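Look at the drawing with me, and read the groups on and beside the reacting atoms: `O/[CH:8]=[CH:2]/[CH3:9].C[C:3](C)=[NH:1]>>C[C:3](C)([NH2:1])[CH:8](O)[CH:2]=[CH2:9]`. The first molecule is an enol. What does C8 carry? A hydroxyl group and one hydrogen, and its double bond runs to C2, which bears one hydrogen and the methyl carbon C9. The second molecule is an imine, where C3 carries two methyl groups and N1 carries one hydrogen. Sorted by what happens to the bonds, this step stands with steps that start from two molecules, from a public data set, recomputed at one level, in which likewise a carbon-carbon bond forms, a hydrogen-nitrogen bond forms, a carbon-hydrogen bond breaks, a carbon-carbon single bond becomes a double bond, a carbon-carbon double bond becomes a single bond and a carbon-nitrogen double bond becomes a single bond. The sorting looks at the changing bonds and at which of them share an atom, at nothing beyond in the molecules; the members hold up to 10 non-hydrogen atoms.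

Which bonds change here? You join the two molecules at C3-C8, a new bond between the imine carbon and the carbon with the hydroxyl group. Where does the hydrogen for the nitrogen come from? From the methyl carbon of the enol: C9-H9 breaks and N1-H9 forms. Along the chain, C8-C2 drops to a single bond and C9-C2 rises to a double bond, while C3-N1 drops to a single bond. At the saddle point the reacting atoms form a ring of six: C3, C8, C2, C9, H9 and N1. And what is new in the product? C3 now bears an amino group, N1 with two hydrogens, and C8 bears C3, the hydroxyl group, one hydrogen and a vinyl group, whose methylene end is C9.

In this class two molecules meet at the saddle point; its barriers here are measured from the separated molecules, at B3LYP-D3(BJ)/def2-SVP, on that level's own geometries and harmonic frequencies, each gas ideal at 1 atm, 298.15 K. A free energy of activation holds more than the electronic barrier: the changes in zero-point energy and thermal enthalpy, and the entropy change times minus the temperature. In free energy the barrier of this step reads 38.2 kcal/mol, in electronic energy 25.6 kcal/mol: they differ by the correction, +12.6 kcal/mol. At the saddle point the two partners travel and tumble as one body; the free motion that is lost shows in the entropy term, +14.4 kcal/mol by itself. 34 steps counted for the class: a median correction of +11.7 kcal/mol, four in five between +10.7 kcal/mol and +12.2 kcal/mol; this step's correction lies over that range. For a further step of the class: its electronic barrier plus 11.7 kcal/mol, margin 1.0 kcal/mol: enough in at least four of five counted steps. For this step the sum is 37.3 kcal/mol, the computed barrier 38.2 kcal/mol: a gap of 0.9 kcal/mol, inside the margin; the margin is the longer of that range's two sides from the median, so a step beyond the end nearer the median can still lie inside it. With the geometries unchanged, a better level, ωB97M-V/def2-TZVP, gives this step an electronic barrier of 35.9 kcal/mol.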